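Bonds to make in `[F:8][C:1][F:7].CC(C)(C1CC1)[C:4]#[CH:6]>>CC(C)(C1CC1)[C:4]1=[CH:6][C@@:1]1([F:8])[F:7]`: C1-C6 and C1-C4 form, both at the carbene carbon. As drawn, from left to right, this step is an addition of a singlet carbene to an alkyne (a cyclopropene forms). The carbene is difluorocarbene: C1 bears F7 and F8 and has those two neighbours in the reactant, and four in the product. The alkyne is terminal. C6 is its end carbon and carries one hydrogen. C4 is the inner alkyne carbon and carries the substituent, a carbon bearing two methyl groups and a cyclopropyl group. No bond breaks as drawn; C6-C4 is a triple bond in the alkyne and a double bond in the product. C1, C4 and C6 make up the new three-membered ring, with C1 as its saturated corner opposite C6-C4. The product then holds two three-membered rings, linked through the carbon with the two methyl groups. Barriers are heights above the separated molecules; nothing was optimised in a solvent model: the gas-phase geometries are kept, and the energy in such a model is computed on them as they are; all barriers rest on electronic energies from B3LYP-D3(BJ)/def2-SVP. This step's barrier is 7.3 kcal/mol in a conductor-like polarizable continuum model of acetonitrile and 5.1 kcal/mol in the SMD (solvation model based on density) continuum model of acetonitrile; that makes a shift of -2.2 kcal/mol. With 95 steps of this class counted, the median of the shifts is -1.9 kcal/mol, and -2.2 kcal/mol to -1.3 kcal/mol is the span of eight in ten; this step is one of the counted; it lies at the lower edge of that span. Where a further step of this class comes in, the class's rule gives that step's barrier in the SMD model of acetonitrile as the one in the conductor-like model of acetonitrile less 1.9 kcal/mol, plus or minus 0.6 kcal/mol (so far does the span reach from its median); the margin takes up the spread of the shift: how near a continuum model comes to a real solvent is another matter. With this step's own numbers the rule reads 7.3 kcal/mol less 1.9 kcal/mol, or 5.4 kcal/mol; in the SMD model of acetonitrile the calculation finds 5.1 kcal/mol; the gap, 0.3 kcal/mol, lies inside the margin; without the 1.9 kcal/mol of the rule the gap is 2.2 kcal/mol.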